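`COc1ccc([C:7]#[N+:8][CH2-:6])cc1.CC[C:4]#[CH:5]`

Two bonds have to be made here, C7-C5 and C6-C4, and the drawn reaction has no bond that breaks outright: `COc1ccc([C:7]#[N+:8][CH2-:6])cc1.CC[C:4]#[CH:5]>>CC[C:4]1=[CH:5][C:7](c2ccc(OC)cc2)=[N:8][CH2:6]1`. The step drawn here, read from left to right, is a 1,3-dipolar cycloaddition of a nitrile ylide to an alkyne. The ylide `[CH2-:6][N+:8]#[C:7]c1ccc(OC)cc1` offers a chain of three atoms, C7, N8 and C6. C7 carries a para-methoxyphenyl group, holds no hydrogen and is joined to N8 by a triple bond as drawn. N8 bears the formal positive charge. C6 is a methylene end with two hydrogens, and it bears the formal negative charge. The alkyne `[CH:5]#[C:4]CC` brings a triple bond between C4 and C5. C5 is the terminal carbon with its one hydrogen, and C4 is the inner carbon with the ethyl group. The two ends of the ylide chain, C7 and C6, are the atoms that bond to the alkyne, and N8 gains no new partner. The pairing as drawn is this: the aryl-bearing C7 bonds to the hydrogen-bearing C5, and the methylene C6 bonds to the ethyl-bearing C4. The methoxy group and the ethyl chain carry no labelled atoms. The product `CC[C:4]1=[CH:5][C:7](c2ccc(OC)cc2)=[N:8][CH2:6]1` has no formal charges and holds a new five-membered ring of C4, C5, C7, N8 and C6. In that ring C7 bears the aryl group and a double bond to N8, C6 is a methylene between N8 and C4, and C4, with its ethyl group, shares a double bond with C5, which bears its hydrogen. Gas phase, electronic energies, barriers from the separated molecules; the geometries come from B3LYP-D3(BJ)/def2-SVP. This step's barrier is 7.2 kcal/mol at B3LYP-D3(BJ)/def2-SVP and 8.8 kcal/mol at B3LYP-D3(BJ)/def2-TZVP: it moves by +1.6 kcal/mol. The 50 steps of its class computed alike show +1.6 kcal/mol in the median for that change, eight of ten between +1.3 kcal/mol and +2.2 kcal/mol: this step lies inside that span. What to allow for on a next step of this class computed alike: 0.6 kcal/mol around the barrier at B3LYP-D3(BJ)/def2-SVP with the class's median added, as in eight of ten or more of these steps. For this step the sum is 8.8 kcal/mol and the barrier at B3LYP-D3(BJ)/def2-TZVP 8.8 kcal/mol: 0.0 kcal/mol apart, within the allowance; taken as it is, the barrier at B3LYP-D3(BJ)/def2-SVP misses that at B3LYP-D3(BJ)/def2-TZVP by 1.6 kcal/mol; this step is one of the 50 steps counted.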